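`Clc1cccc([C:2]([CH2:9][CH2:7][CH:4]=[CH2:1])=[CH2:8])c1`

Student: I keep meeting one barrier for a step like this, so how does the number differ from one level to another?

Start with the ring of atoms in which the bonds change. At the saddle point the reacting atoms C1, C4, C7, C9, C2 and C8 make a ring of six atoms, and its shape is a boat. The starting molecule is `Clc1cccc([C:2]([CH2:9][CH2:7][CH:4]=[CH2:1])=[CH2:8])c1`. In it, C2 carries the chlorophenyl group and is doubly bonded to the methylene end C8. From C2 a chain runs through C9 and C7 to C4, and C4 is doubly bonded to the terminal C1.

Now read the changes off the drawing. C1-C8 forms. C7-C9 breaks. C4-C7 rises to a double bond, and C9-C2 rises to a double bond. C1-C4 drops to a single bond, and C2-C8 drops to a single bond. The result is `Clc1cccc([C:2](=[CH2:9])[CH2:8][CH2:1][CH:4]=[CH2:7])c1`. Take the labels away and both sides are written `C=CCCC(=C)c1cccc(Cl)c1`: the molecule turns into itself, with the carbon atoms in exchanged roles.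

The saddle point and the minima on both sides were optimised at B3LYP-D3(BJ)/def2-SVP; every other level is a single point on those geometries. Two questions are open. What does the dispersion term do to the barrier? What does going to the other functional do to it?

Before any energy, the convention: energies are given in electronic energy at B3LYP-D3(BJ)/def2-SVP in the gas phase, unless something else is named, and a barrier is counted from the reactant at its lowest located minimum.

For the term that separates the two levels of the same functional, at B3LYP-D3(BJ)/def2-SVP, in electronic energy, the D3(BJ) dispersion term lowers the barrier, counted from the reactant at its lowest located minimum, by 2.8 kcal/mol. For the second question, in electronic energy in the gas phase, the change from B3LYP-D3(BJ)/def2-SVP to ωB97X-D/def2-SVP//B3LYP-D3(BJ)/def2-SVP raises the barrier, counted from the reactant at its lowest located minimum, by 7.4 kcal/mol.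

With the shifts told, the barriers themselves can be set side by side: with the saddle point and the minima on both sides kept as optimised at B3LYP-D3(BJ)/def2-SVP, the barrier in electronic energy above the reactant at its lowest located minimum in the gas phase comes to 38.0 kcal/mol at B3LYP-D3(BJ)/def2-SVP, 40.8 kcal/mol at B3LYP/def2-SVP and 45.4 kcal/mol at ωB97X-D/def2-SVP.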